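Start with the groups you can read off as drawn in `O=c1o[cH:9][cH:3][c:1](C(F)(F)F)[cH:8]1.CO[C:2]#[CH:6]>>CO[C:2]1=[CH:6][C@@H:8]2C(=O)O[C@H:9]1[CH:3]=[C:1]2C(F)(F)F`. As drawn, from left to right, this step is a Diels-Alder reaction of a 2-pyrone with an alkyne. What sits on the pyrone ring? Go round it from the carbonyl carbon: the neighbouring atom is C8, carrying one hydrogen, then comes C1, which bears the trifluoromethyl group, then C3 with one hydrogen, then C9 with one hydrogen, and C9 closes the ring through the ring oxygen. The two ring atoms that gain new bonds are therefore C8, beside the carbonyl carbon, and C9, beside the ring oxygen. C1 and its trifluoromethyl group stand directly beside C8, and C3 stands beside C9. And the alkyne? Its two ends differ: C2 bears the methoxy group through oxygen, and C6 bears one hydrogen. Which end meets which? The labels tell you: C8-C6 forms, and C9-C2 forms. The hydrogen-bearing end of the alkyne thus joins the carbon beside the carbonyl, and the methoxy-bearing end joins the carbon beside the ring oxygen. In the pyrone ring, C8-C1 drops to a single bond, C3-C9 drops to a single bond, and C1-C3 rises to a double bond. The triple bond C6-C2 becomes a double bond. What is new in the product? A six-membered carbon ring now runs through C8, C6, C2, C9, C3 and C1, and the carbonyl carbon and ring oxygen form a bridge between C8 and C9. C2 carries its methoxy group on the new double bond to C6, and C8 and C9 each bear four single bonds. Counted from the separated molecules: electronic energies, gas phase, geometries from B3LYP-D3(BJ)/def2-SVP throughout. -0.8 kcal/mol: by so much this step's barrier moves from M06-2X/def2-TZVP, 21.2 kcal/mol, to ωB97M-V/def2-TZVP, 20.4 kcal/mol. The 163 steps of its class computed alike show -0.5 kcal/mol in the median for that change, eight of ten between -1.0 kcal/mol and -0.1 kcal/mol: this step lies inside that span. Between M06-2X/def2-TZVP and ωB97M-V/def2-TZVP the class's median move is small, -0.5 kcal/mol: on a next step of this class computed alike it is the allowance that counts: 0.5 kcal/mol around the barrier at M06-2X/def2-TZVP with the median added, as in eight of ten or more of these steps. For this step too the sum came within the allowance: 20.7 kcal/mol, 0.3 kcal/mol from its barrier at ωB97M-V/def2-TZVP; with nothing added the two barriers lie 0.8 kcal/mol apart; this step is itself among the 163 steps counted.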